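`Cl[C:7]#[N+:9][O-:2].C[C@H](Br)[CH:8]=[O:4]`

Chlorine sits on C7 of the nitrile oxide, and a carbon bearing bromine sits next to C8 of the aldehyde, in the step `Cl[C:7]#[N+:9][O-:2].C[C@H](Br)[CH:8]=[O:4]>>C[C@H](Br)[C@@H:8]1[O:2][N:9]=[C:7](Cl)[O:4]1`. As drawn, from left to right, this step is a 1,3-dipolar cycloaddition of a nitrile oxide to a carbonyl group.

The left side holds two molecules. `[O-:2][N+:9]#[C:7]Cl` is the nitrile oxide: C7 is triple-bonded to N9, N9 carries a formal positive charge, and O2, bonded to N9, carries a formal negative charge. `C[C@H](Br)[CH:8]=[O:4]` is the aldehyde: C8 carries one hydrogen and a double bond to O4. Its neighbouring carbon carries bromine, a methyl group and one hydrogen, and is a stereocentre. The right side is one molecule, `C[C@H](Br)[C@@H:8]1[O:2][N:9]=[C:7](Cl)[O:4]1`, with a five-membered ring of C8, O2, N9, C7 and O4 and no formal charges. Two bonds are new: C7-O4 and O2-C8. O4-C8 drops to a single bond, and C7-N9 is a double bond on the product side. No pair of atoms loses its bond entirely. C8 is a stereocentre in the product, with a hydrogen, O2, O4 and the bromine-bearing carbon on it.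

Only the level of the energy changes: the geometries are those of B3LYP-D3(BJ)/def2-SVP; all energies are electronic energies in the gas phase; reaction energies are differences between the separate, relaxed molecules of the two sides. This step's reaction energy is -40.0 kcal/mol at B3LYP-D3(BJ)/def2-SVP and -49.0 kcal/mol at ωB97M-V/def2-TZVP; that is a shift of -9.0 kcal/mol. In this class, with 73 steps counted, the shift has its median at -7.9 kcal/mol; -9.0 kcal/mol to -6.8 kcal/mol holds eight of ten; this step, one of those counted, lies at the lower end of that span. Given a further step of the class, the class's rule gives its reaction energy at ωB97M-V/def2-TZVP as the one at B3LYP-D3(BJ)/def2-SVP less 7.9 kcal/mol; the margin is 1.1 kcal/mol (how far the span above reaches from its median); it is the shift's spread that the margin measures: how near either level comes to the true value is another matter. For this step the rule yields -40.0 kcal/mol less 7.9 kcal/mol, that is -47.9 kcal/mol; the value computed at ωB97M-V/def2-TZVP is -49.0 kcal/mol, 1.1 kcal/mol away, inside the margin.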